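In `C/[N:8]=[N+:6](\C)[N-:9]C.CC[C:7]#[CH:3]>>CC[C:7]1=[CH:3][N:8](C)[N:6](C)[N:9]1C`, a methyl group sits on each of N8, N6 and N9, while on the other partner an ethyl group sits on C7 and a hydrogen sits on C3. The step drawn here, read from left to right, is a 1,3-dipolar cycloaddition of an azimine to an alkyne.

The left side holds two molecules. The azimine is an open chain of three nitrogen atoms, with N6 in the middle, a double bond N8-N6 and a single bond N6-N9; N6 carries a formal positive charge and N9 a formal negative charge. The alkyne is a four-carbon chain whose triple bond C3-C7 stands at one terminus, and that bond joins the two reacting carbons. The right side holds one neutral molecule, a five-membered ring of three nitrogen atoms and two carbon atoms. Two bonds form, N8-C3 and N9-C7. N8-N6 drops to a single bond, and C3-C7 is a double bond on the product side. No pair of atoms bonded on the left side is parted on the right. Each of C3, C7, N8 and N9 has two neighbours on the left side and three on the right.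

A reaction energy is the difference between the separate, relaxed molecules of the two sides; the geometries come from B3LYP-D3(BJ)/def2-SVP and stay the same at both levels; all energies are electronic energies in the gas phase. From B3LYP/def2-SVP to B3LYP-D3(BJ)/def2-SVP this step's reaction energy goes from -45.9 kcal/mol to -53.5 kcal/mol; the shift is -7.6 kcal/mol. In this class, with 413 steps counted, shifts run from -9.8 kcal/mol to -6.8 kcal/mol in eight cases of ten, with a median of -8.1 kcal/mol; this step, one of those counted, lies inside that span. On a further step of the class, the estimate of the reaction energy at B3LYP-D3(BJ)/def2-SVP is the value at B3LYP/def2-SVP less 8.1 kcal/mol; the margin is 1.7 kcal/mol, as far as that span reaches from the median; what the margin covers is the shift's spread among the counted steps, not the error of either level. For this step the rule yields -45.9 kcal/mol less 8.1 kcal/mol, that is -54.0 kcal/mol, where B3LYP-D3(BJ)/def2-SVP gives -53.5 kcal/mol; the difference, 0.5 kcal/mol, is inside the margin.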